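`COC(=O)[CH:1]=[N+:3]=[N-:6].CCN(C)[C:7]#[N:4]`

The ring of reacting atoms at the saddle point has five members, C1, N3, N6, N4 and C7, and the labels mark them in the reaction as drawn: `COC(=O)[CH:1]=[N+:3]=[N-:6].CCN(C)[C:7]#[N:4]>>CCN(C)[C:7]1=[N:4][N:6]=[N:3][C@@H:1]1C(=O)OC`. On the left stand two separate molecules. The first, `COC(=O)[CH:1]=[N+:3]=[N-:6]`, is methyl diazoacetate: a chain of three atoms, C1, N3 and N6, with a formal plus charge on N3 and a formal minus charge on N6. The second, `CCN(C)[C:7]#[N:4]`, carries a cyano group, C7 triple-bonded to N4, and C7 is joined to a nitrogen that bears an ethyl group and a methyl group. On the right stands one molecule, `CCN(C)[C:7]1=[N:4][N:6]=[N:3][C@@H:1]1C(=O)OC`, in which C1, N3, N6, N4 and C7 are joined in a single ring.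

The step drawn here, read from left to right, is a 1,3-dipolar cycloaddition of a diazo compound to a nitrile.

Go round the atoms one at a time. Two bonds form, and each links one molecule to the other. C1-C7 joins the carbon of the diazo chain to the carbon of the cyano group. N6-N4 joins the end nitrogen of the diazo chain to the nitrogen of the cyano group. No bond breaks in the step as drawn. C1-N3 drops to a single bond. C7-N4 drops to a double bond. N3-N6 is drawn as a double bond on both sides of the arrow, and the formal charges on N3 and N6 are gone in the drawn product.

Now the groups at the reacting atoms. C1 carries one hydrogen and the methyl ester group, whose carbonyl carbon is bonded directly to C1. C7 carries the nitrogen with its ethyl and methyl groups, and that nitrogen stays on C7 from left to right. N3, N6 and N4 bear no groups at all: in the product each is bonded to its two ring neighbours and to nothing else. C1 ends up with four different neighbours, namely hydrogen, the ester carbon, N3 and C7, and the product is drawn with one configuration at that carbon. The ester group, the ethyl group and the methyl group on nitrogen stand outside the ring of reacting atoms.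

A bond's progress is the share made of its change in Wiberg bond order from end to end of the path; the energies, electronic, in the gas phase, at B3LYP-D3(BJ)/def2-SVP, count from the complex of the two partners. The step has a barrier of 28.8 kcal/mol and a reaction energy of -8.6 kcal/mol. At the saddle point C1-C7 measures 2.08 Å (bond order 0.40) and N6-N4 measures 2.15 Å (bond order 0.33). 35%: so far, on the mean, the two forming bonds have come at the saddle point; over 57 steps of the class, computed alike, the median is 33%, and the middle eight tenths run from 28% to 37%: this step lies inside that span. Of these steps the half with a reaction energy of -9.7 kcal/mol or under has its saddle points at a median of 31%, the other half at 36%: in this class the bonds have come less far at the saddle points of the more downhill steps; this step is of the less downhill half. Beside two other classes computed alike, from the most downhill on, each with its median reaction energy and the median of how far the bonds have come at its saddle points: a 1,3-dipolar cycloaddition of a nitrile ylide to an imine, 34 steps: -56.4 kcal/mol, 26%; this step's class, 57 steps: -9.7 kcal/mol, 33%; a four-centre beta-elimination of a 2-substituted ethylsilane, 89 steps: -6.9 kcal/mol, 54%. In 56 of every 100 steps of this step's class the bond that stands in C1-C7's place is further along at the saddle point than the one in N6-N4's, in 0 the other way round; in 44 the two are level or no call can be made; for this step no call can be made. On a next step of this step's class allow for 5 points to either side of the class's median: eight of ten or more of its steps lie within that; less far the more downhill that next step is.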